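The alkene `C=[C:9](N(C)N)[NH2:8]` bears three groups around its reacting carbon: C9 is double-bonded to a terminal methylene group and singly bonded to the amino nitrogen N8 and to the methylated nitrogen of a hydrazino group. Its partner `[NH:3]=[CH2:1]` is the imine whose carbon C1 and nitrogen N3 share a double bond and bear hydrogens alone. The reaction as drawn is `[NH:3]=[CH2:1].C=[C:9](N(C)N)[NH2:8]>>C=[C:9](N(C)N)[CH2:1][NH:3][NH2:8]`. Two bonds form, C1-C9 and N3-N8, and C9-N8 breaks, while C1-N3 drops to a single bond. The amino nitrogen N8 therefore moves from C9 to N3, and the methylene group and the methylhydrazino group stay on C9. Through C1, C9, N8 and N3 the transition state is a ring of four atoms.

From the structures the forecaster mistakenly reasoned that both nitrogen groups would make C9 strongly nucleophilic; such donors in fact make the alkene's terminal methylene carbon the nucleophilic end. From that premise it reasoned that C9 would attack C1 and that N3 would gain anionic character. The forecaster expected N3 then to attack N8 from the side of C9. The forecaster expected N3-N8 to form before C9-N8 had lengthened substantially, since expelling N8 with no nucleophile behind it would create an unstabilised anion. Such a course should run in two stages through one transition state. The forecaster judged the overall change roughly thermoneutral, so the transition state should sit near the middle of the path. The forecaster reasoned that the barrier would come from poorly stabilised charge separation and from attack at a partly positive nitrogen.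

In what follows, unless something else is named, an energy here is an electronic energy at B3LYP-D3(BJ)/def2-SVP in the gas phase, and a barrier is counted from the complex of the two partners. Throughout, bond orders are Wiberg bond orders in the IAO basis. The atoms to watch are C1, C9, N3 and N8. 1% into the stretch of the path in which the bonds change, the electronic energy at B3LYP-D3(BJ)/def2-SVP in the gas phase stands at 33.9 kcal/mol above the complex of the two partners; C1-C9 is 2.43 Å long (bond order 0.05), N3-N8 is 2.43 Å long (0.03), C9-N8 is 1.44 Å long (1.02).

Where does the transition state lie? The transition state lies at 58% of the stretch of the path in which the bonds change. What do C1-C9, N3-N8 and C9-N8 look like at that point? 58% into the stretch of the path in which the bonds change, the electronic energy at B3LYP-D3(BJ)/def2-SVP in the gas phase stands at 91.7 kcal/mol above the complex of the two partners; C1-C9 is 1.66 Å long (bond order 0.79), N3-N8 is 1.75 Å long (0.67), C9-N8 is 1.53 Å long (0.85). How high is that summit? The calculation gives a barrier of 91.9 kcal/mol in electronic energy above the complex of the two partners at ωB97M-V/def2-TZVP//B3LYP-D3(BJ)/def2-SVP in the gas phase. Next to it stands a barrier of 91.7 kcal/mol in electronic energy above the complex of the two partners at B3LYP-D3(BJ)/def2-SVP in the gas phase. The blind forecast of 32.0 kcal/mol for the barrier in electronic energy above the complex of the two partners at B3LYP-D3(BJ)/def2-SVP in the gas phase came out 59.7 kcal/mol too low. On position, the blind forecast that the transition state would be central holds: the three forming and breaking bonds have made 57% of their change in bond order at the transition state, on average: by that measure (under 40% early, over 60% late) it is central; where it lies on the way, in per cent of the stretch, is another measure.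

Do the bonds change together or one after the other? Along the path C1-C9 changes before N3-N8. C1-C9 reaches half of its change at 34% of the stretch of the path in which the bonds change; N3-N8 reaches half of its change at 52% of that stretch; C9-N8 reaches half of its change at 75% of that stretch. The blind forecast that N3-N8 would change before C9-N8 along the path holds: along the path N3-N8 changes before C9-N8. For the overall shape of the path, the forecast that the path would run in two stages does not hold: the path runs in one stage.

The bond to look at next is C9-N8. 99% into the stretch of the path in which the bonds change, the electronic energy at B3LYP-D3(BJ)/def2-SVP in the gas phase stands at 50.8 kcal/mol above the complex of the two partners; C1-C9 is 1.55 Å long (bond order 0.97), N3-N8 is 1.45 Å long (1.01), C9-N8 is 2.07 Å long (0.14). At 99% of that stretch the path is not yet at its end: the energy there lies 39.3 kcal/mol above the minimum at the product end of the path. The step has a reaction energy of 11.5 kcal/mol in electronic energy between the minima at the two ends of the path at B3LYP-D3(BJ)/def2-SVP in the gas phase.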